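`C[Si](C)(C)C/[N:2]=[CH:3]/[CH:6]=[N+:4]=[N-:1]`

Which bonds change when this open chain closes to a ring, and what sits at the reacting atoms?

Start from the drawing, where a trimethylsilylmethyl group sits on N2 and a single hydrogen on each of C3 and C6: `C[Si](C)(C)C/[N:2]=[CH:3]/[CH:6]=[N+:4]=[N-:1]>>C[Si](C)(C)C[n:2]1[cH:3][cH:6][n:4][n:1]1`. The step drawn here, read from left to right, is a ring closure of an alpha-diazoimine to a 1,2,3-triazole.

The methylene carbon of that group links N2 to the silicon, which bears three methyl groups. In the reactant N2 is doubly bonded to C3, and C3 is singly bonded to C6. C6 is doubly bonded to N4, and N4 is doubly bonded to N1, the end atom of the chain, which carries no substituent. The drawing puts a positive formal charge on N4 and a negative one on N1. The new bond joins the two ends of the chain: N2-N1 forms. C3-C6 rises to a double bond. N2-C3 and C6-N4 each drop to a single bond. The product is a five-membered ring of three nitrogens and two carbons, drawn with no formal charges.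

One level serves throughout, B3LYP-D3(BJ)/def2-SVP, and the energies are electronic; the structures are the gas-phase ones throughout, and a solvent model is laid on them in single-point calculations; each barrier stands above the reactant at its lowest located minimum. For this step the calculation gives a barrier of 7.7 kcal/mol in a conductor-like polarizable continuum model of acetonitrile and of 7.0 kcal/mol in the SMD (solvation model based on density) continuum model of acetonitrile, a shift of -0.7 kcal/mol with the change of model. Looking at all 92 counted steps of this class, the same change of model shifts the barrier by -0.6 kcal/mol in the median, and by -0.7 kcal/mol to -0.4 kcal/mol in eight of ten; this step belongs to those counted and lies at the lower edge of that span. With a further step of the class in view, take 0.6 kcal/mol off its barrier in the conductor-like model of acetonitrile to estimate the one in the SMD model of acetonitrile; that estimate has a margin of 0.2 kcal/mol (so far does the span reach from its median); the margin speaks of the shift alone and leaves open whether either model is right. With this step's own numbers the rule reads 7.7 kcal/mol less 0.6 kcal/mol, or 7.1 kcal/mol, and the calculation in the SMD model of acetonitrile has 7.0 kcal/mol, a distance of 0.1 kcal/mol, inside the margin; without the 0.6 kcal/mol of the rule the gap is 0.7 kcal/mol.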